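Read the groups around the reacting atoms off this drawing: `CC(C)O[C:6]([N-:7][N+:10]#[C:1]C)=[C:4](C)[CH3:2]>>CC(C)O/[C:6](=[N:7]/[N:10]=[CH:1]/C)[C:4](C)=[CH2:2]`.

The step drawn here, read from left to right, is a [1,6] shift of hydrogen from a methyl group, cis to the dipole on the far carbon of the vinyl group, to the nitrile carbon of an N-vinyl nitrile imine, giving an azine. This shift is one of two rival steps of this nitrile imine, and this calculation does not show it to beat the other, ring closure to a 4H-pyrazole; with an alkoxy group on its inner carbon the product has an azine's skeleton, but strictly it is a hydrazonate ester.

What do you have on the left? You have one molecule with two formal charges, a plus on N10 and a minus on N7. What do you have on the right? You have one molecule of the same atoms, and you will find no formal charge on it. Which hydrogen is involved? It is H2, on C2. C2 is one of two methyl carbons on C4, and C4 is joined by a double bond to C6. C6 carries the isopropoxy group. Now walk along the chain from C2 through C4, C6, N7 and N10, and you reach C1, the sixth atom counting from C2. C1 carries a methyl group of its own. Which bond is new on the product side? H2-C1 forms. Which bond is gone? H2-C2 breaks. What happens in the chain between these two carbons? C2-C4 rises to a double bond, and C2 becomes a methylene end. C4-C6 drops to a single bond. C6-N7 rises to a double bond. And N10-C1, drawn triple on the left, is drawn double on the right.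

Everything here is at B3LYP-D3(BJ)/def2-SVP in the gas phase, the geometries and harmonic frequencies too; throughout this class one molecule becomes another; both reaction energies are differences between the reactant and the product, each at its lowest located minimum, product side less reactant side. A correction of +0.8 kcal/mol leads from this step's reaction energy of -26.6 kcal/mol in electronic energy to -25.8 kcal/mol with zero-point energy. Zero-point energy is what vibrations hold even at absolute zero, and the correction is its change from the reactant side to the product side; no molecule is gained or lost here, so the correction reflects stiffer or softer vibrations, not more or fewer of them. Over all 17,607 computed steps in which one molecule becomes another, whatever their class, none larger than 26 non-hydrogen atoms, the median correction is 0.0 kcal/mol, four in five from -0.9 kcal/mol to +1.9 kcal/mol; without a class to go by, the rule by the count of molecules gives the estimate: the electronic reaction energy itself, with a margin of 1.9 kcal/mol. +0.7 kcal/mol is the median correction of 99 counted steps of this one class; four in five of them lie from +0.3 kcal/mol to +1.0 kcal/mol; this step's own correction lies inside that range. The reaction energy with zero-point energy of a further step of this class is estimated as its electronic reaction energy plus 0.7 kcal/mol, the margin being 0.4 kcal/mol, and at least four in five of the counted corrections lie that near the median; both margins are on the correction between the two kinds of energy, neither on the level's own error; a class whose margin is over half of its median (0.4 kcal/mol on 0.7 kcal/mol) settles the correction's sign in four cases of five and leaves its size between +0.3 kcal/mol and +1.0 kcal/mol: the sign carries over, the amount does not. On this step the rule by the count of molecules adds nothing: -26.6 kcal/mol against -25.8 kcal/mol computed, 0.8 kcal/mol apart, inside the count's margin of 1.9 kcal/mol. The class's rule on this step: -26.6 kcal/mol plus 0.7 kcal/mol gives -25.9 kcal/mol, which lies 0.1 kcal/mol from the computed -25.8 kcal/mol, inside the class's margin of 0.4 kcal/mol; here the class's rule comes nearer.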